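The bonds to be made in `Cl[C:1]#[N+:8][N-:3]c1ccccc1.COC(OC)[C:2]#[CH:9]>>COC(OC)[c:2]1[c:1](Cl)[n:8][n:3](-c2ccccc2)[cH:9]1` are C1-C2 and N3-C9, and the bonds to be cut back are the triple bonds C1-N8 and C2-C9, each of which ends as a double bond.

As drawn, from left to right, this step is a 1,3-dipolar cycloaddition of a nitrile imine to an alkyne.

On the left stands `Cl[C:1]#[N+:8][N-:3]c1ccccc1`, the nitrile imine, a chain of C1, N8 and N3 with a formal positive charge on N8 and a formal negative charge on N3. Chlorine sits on C1, one end of that chain, and a phenyl ring sits on N3, the other end. Its partner, `[CH:9]#[C:2]C(OC)OC`, is a terminal alkyne. C2 carries a dimethoxymethyl group, and C9 is the alkyne end that carries hydrogen.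

On the right stands one molecule, `COC(OC)c1cn(-c2ccccc2)nc1Cl`, a pyrazole: a five-membered ring of three carbons and two nitrogens, drawn with no formal charges. Every atom of the two starting molecules reappears in it.

The drawing pairs the ends in one particular way. C1-C2 joins the chlorine-bearing carbon to the alkyne carbon with the dimethoxymethyl group, and those two groups stand on neighbouring ring atoms in the product. N3-C9 joins the phenyl-bearing nitrogen to the alkyne end with the hydrogen. The other pairing of these four atoms is a different product, and it is not the one drawn here.

The ring nitrogen N8 carries no group in the product.

A single level serves throughout, B3LYP-D3(BJ)/def2-SVP in the gas phase, for geometries and harmonic frequencies too; the class is one in which two molecules become one; both reaction energies are differences between the separate, relaxed molecules of the two sides, product side less reactant side. This step's reaction energy: -116.1 kcal/mol in electronic energy, -110.8 kcal/mol with zero-point energy; the correction is +5.3 kcal/mol. Zero-point energy is what vibrations hold even at absolute zero; two molecules end as one, so free motion has turned into further vibrations, and the product side holds more zero-point energy. For the 22,029 computed steps of whatever class in which two molecules become one, the largest with 28 non-hydrogen atoms, the middle one of the corrections is +4.5 kcal/mol; four in five stay between +3.4 kcal/mol and +5.6 kcal/mol; without a class to go by, the estimate is the electronic reaction energy plus 4.5 kcal/mol, give or take 1.1 kcal/mol. That count is mostly of cycloadditions, though, and a whole class of any kind can lie outside its margin. Among 384 counted steps of this class the median correction is +5.8 kcal/mol; +5.3 kcal/mol to +7.0 kcal/mol holds four in five; this step's own correction lies at the lower end of that range. For a further step of the class: add 5.8 kcal/mol to its electronic reaction energy to obtain the one with zero-point energy; margin 1.2 kcal/mol, as far as that range reaches from the median; what the margin covers is the correction's spread, not the error of a reaction energy. For this step the count of molecules alone leads to -111.6 kcal/mol, the calculation to -110.8 kcal/mol: a gap of 0.8 kcal/mol, inside the count's margin of 1.1 kcal/mol. The class's rule, worked likewise: -116.1 kcal/mol plus 5.8 kcal/mol gives -110.3 kcal/mol, 0.5 kcal/mol from the computed -110.8 kcal/mol, inside the class's margin of 1.2 kcal/mol; the nearer estimate is the class's.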